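`C[n:8]1[n:3][n:2][c:7](-c2ccc(-c3ncco3)cc2)[n:6]1`

Can you take me through this step from its structures, atom by atom?

Begin with the groups at the reacting atoms, an aryl group on the ring carbon C7 and a methyl group on the ring nitrogen N8: `C[n:8]1[n:3][n:2][c:7](-c2ccc(-c3ncco3)cc2)[n:6]1>>C[N-:8][N+:6]#[C:7]c1ccc(-c2ncco2)cc1.[N:3]#[N:2]`. The step drawn here, read from left to right, is a loss of dinitrogen from a 2-substituted tetrazole to a nitrile imine.

The left side holds one molecule, and the tetrazole in it is a five-membered ring of four nitrogens and one carbon, drawn with no formal charge on any atom. The aryl group on C7 is a benzene ring with an oxazole ring at its para position, attached through the oxazole carbon that lies between that ring's oxygen and nitrogen.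

The right side holds two molecules. Two ring bonds break: C7-N2 and N8-N3. Each pair of atoms bonded on the right is also bonded on the left, and no bond joins two atoms that were apart in the ring. N3 and N2, neighbours in the tetrazole, make up dinitrogen, where N3-N2 is drawn as a triple bond. The other product is an open chain of C7, N6 and N8. Its C7-N6 is drawn as a triple bond, where the tetrazole has it as a ring bond. N6 bears a formal positive charge in that chain, and N8 bears a formal negative charge.

A single level serves throughout, B3LYP-D3(BJ)/def2-SVP in the gas phase, for geometries and harmonic frequencies too; the class is one in which one molecule becomes two; the two reaction energies told here are taken between the separate, relaxed molecules of the two sides, as the product side's energy less the reactant side's; free energies are for ideal gases at 298.15 K, each species at 1 atm. The correction of this step is -17.9 kcal/mol: its reaction energy is 28.3 kcal/mol in electronic energy and 10.4 kcal/mol in free energy. The entropy term alone comes to -14.4 kcal/mol: two molecules move and turn freely where one did, and what was vibration is now free motion; the remaining -3.5 kcal/mol of the correction comes from zero-point energy and thermal enthalpy. For the 8,144 computed steps of whatever class in which one molecule becomes two, the largest with 24 non-hydrogen atoms, the corrections centre on a median of -15.1 kcal/mol, with four in five between -17.1 kcal/mol and -13.3 kcal/mol; for a step whose class is not counted, that gives: electronic reaction energy less 15.1 kcal/mol, margin 2.0 kcal/mol. That margin comes from the steps counted, most of which lose a small molecule, and does not hold for every class: many steps that split a molecule take off about 18 kcal/mol. Within the class, over 274 counted steps, the correction has its median at -16.5 kcal/mol; -17.2 kcal/mol to -15.7 kcal/mol holds four of five; this step's own correction lies under that range. For a further step of the class: take 16.5 kcal/mol off its electronic reaction energy to obtain the one in free energy; margin 0.8 kcal/mol, as far as that range reaches from the median; it is the correction's spread that the margin measures: how accurate the reaction energy is at this level is another matter. This step by the coarser rule: 13.2 kcal/mol, against 10.4 kcal/mol from the calculation, a gap of 2.8 kcal/mol, outside that rule's margin of 2.0 kcal/mol. The class's rule on this step: 28.3 kcal/mol less 16.5 kcal/mol gives 11.8 kcal/mol, 1.4 kcal/mol from the computed 10.4 kcal/mol, outside the class's margin of 0.8 kcal/mol; here the class's rule comes nearer.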